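To make and break in `N[C:1]1=[N:4][O:3][C:2](=O)C1>>N[C@@:1]12C[C:2](=O)[N:4]1[O:3]2`: C2-N4 and C1-O3 are the new bonds, C2-O3 breaks, and C1-N4 drops to a single bond. A carbon-nitrogen bond forms, a carbon-oxygen bond forms, a carbon-oxygen bond breaks and a carbon-nitrogen double bond becomes a single bond: this step and the other members of its class, steps that start from one molecule, taken from a public data set and computed anew, share this pattern of bonds. Of a structure only the changing bonds, and which of them have an atom in common, decide on membership; 9 non-hydrogen atoms is the largest member's size.

The reactant, `N[C:1]1=[N:4][O:3][C:2](=O)C1`, is a single five-membered ring made of C1, N4, O3, C2 and a methylene carbon that links C2 back to C1. C1 carries an amino group and is double-bonded to N4. N4 has no hydrogen and is bonded to O3. O3 is bonded to C2, and C2 carries a carbonyl oxygen. At the saddle point, C1, C2, O3 and N4 form a ring of four atoms.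

The product, `N[C@@:1]12C[C:2](=O)[N:4]1[O:3]2`, is bicyclic. A three-membered ring of C1, N4 and O3 shares the atoms C1 and N4 with a four-membered ring of C1, the methylene carbon, C2 and N4. C1 is now a stereocentre with four single bonds: to the amino nitrogen, the methylene carbon, N4 and O3. C2 is now the carbonyl carbon of an amide whose nitrogen is N4, and N4 bears C1, C2 and O3.

Gas phase, electronic energies, barriers from the minimum at the reactant end of the path; the geometries come from B3LYP-D3(BJ)/def2-SVP. This step's barrier is 82.0 kcal/mol at B3LYP-D3(BJ)/def2-SVP and 78.8 kcal/mol at ωB97M-V/def2-TZVP: it moves by -3.2 kcal/mol. Its class, 74 steps computed alike, has a median of +0.9 kcal/mol for that change, with eight of ten from -3.3 kcal/mol to +3.1 kcal/mol: this step lies inside that span. Here the allowance outweighs the class's median move, +0.9 kcal/mol; the barrier at ωB97M-V/def2-TZVP of a next step computed alike is estimated by its barrier at B3LYP-D3(BJ)/def2-SVP with the class's median added, give or take 4.2 kcal/mol: in the class itself that held for eight of ten or more of the steps. This step's own two misses: 3.2 kcal/mol with nothing added, 4.1 kcal/mol with the median added (82.9 kcal/mol against 78.8 kcal/mol); the second is within the allowance; here the barrier at B3LYP-D3(BJ)/def2-SVP taken as it is lies nearer than the sum. This step belongs to the 74 steps counted.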